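The question: how high is the barrier of this step, and what does that number become once the kind of energy and the starting point of the count are named? In `Br[C:9]([CH:2]=[CH2:8])=[CH2:3].CS[C:5]1=[CH:7]C(=O)C=CC1=O>>CS[C@:5]12C(=O)C=CC(=O)[C@H:7]1[CH2:8][CH:2]=[C:9](Br)[CH2:3]2`, bromine sits on C9, which is bonded to C3 and C2, and C2 is bonded to C8. On the other molecule, the sulfur of a methylthio group sits on C5 and C7 carries a hydrogen; each of these two carbons has a ring carbonyl group next to it. The drawing pairs C8 with C7 and C3 with C5: C8-C7 and C3-C5 are the two new bonds. C2-C9 rises to a double bond. C8-C2 drops to a single bond, C9-C3 drops to a single bond and C7-C5 drops to a single bond. At the transition state the reacting atoms form a ring of six atoms, and the shape is endo. As drawn, from left to right, this step is a Diels-Alder reaction.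

How high is the saddle point of this step? How does that number move from one kind of energy to the next? From where is it counted?

Energies are given in electronic energy at ωB97M-V/def2-TZVP//B3LYP-D3(BJ)/def2-SVP in the gas phase and a barrier is counted from the separated molecules, unless something else is named. On that footing the step has a barrier of 14.0 kcal/mol at ωB97M-V/def2-TZVP//B3LYP-D3(BJ)/def2-SVP in the gas phase, in electronic energy, above the separated molecules.

What happens to this number when the molecular vibrations enter the energy? The first rung of the ladder brings a barrier of 15.3 kcal/mol at ωB97M-V/def2-TZVP//B3LYP-D3(BJ)/def2-SVP in the gas phase, in electronic energy with zero-point energy, above the separated molecules. The second rung is a barrier of 14.7 kcal/mol at ωB97M-V/def2-TZVP//B3LYP-D3(BJ)/def2-SVP in the gas phase, in enthalpy, above the separated molecules. The third rung is a barrier of 29.4 kcal/mol at ωB97M-V/def2-TZVP//B3LYP-D3(BJ)/def2-SVP in the gas phase, in free energy (harmonic, 1 atm), above the separated molecules. In the treatment of low modes after Grimme, each vibration's entropy lies between that of a harmonic oscillator and that of a free rotor, the softer the vibration the closer to the rotor, while zero-point energy and enthalpy stay harmonic. That treatment brings a barrier of 29.8 kcal/mol at ωB97M-V/def2-TZVP//B3LYP-D3(BJ)/def2-SVP in the gas phase, in free energy (low modes after Grimme, 1 atm), above the separated molecules. A change of standard state leaves two further values for the same saddle point. The harmonic treatment comes to a barrier of 27.5 kcal/mol at ωB97M-V/def2-TZVP//B3LYP-D3(BJ)/def2-SVP in the gas phase, in free energy (harmonic, 1 M), above the separated molecules. The treatment after Grimme comes to a barrier of 27.9 kcal/mol at ωB97M-V/def2-TZVP//B3LYP-D3(BJ)/def2-SVP in the gas phase, in free energy (low modes after Grimme, 1 M), above the separated molecules.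

All of these values count from the separated molecules. The path itself begins at a minimum, the complex that the two partners form, and a second zero stands there. From that minimum the saddle point carries a barrier of 18.0 kcal/mol at ωB97M-V/def2-TZVP//B3LYP-D3(BJ)/def2-SVP in the gas phase, in electronic energy, above the complex of the two partners. The last free energy of the ladder, from this same minimum, stands as a barrier of 20.3 kcal/mol at ωB97M-V/def2-TZVP//B3LYP-D3(BJ)/def2-SVP in the gas phase, in free energy (low modes after Grimme, 1 M), above the complex of the two partners. How far apart do the two zeros lie? Counted from the complex of the two partners the barrier in electronic energy at B3LYP-D3(BJ)/def2-SVP in the gas phase is 6.7 kcal/mol higher than counted from the separated molecules. The depth of the complex is no sharp number here: in a double-zeta basis close partners borrow each other's basis functions, and that lowers both the complex and the transition state by a few kcal/mol against the separated molecules.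

Where does the step lead? It ends at `CS[C@@]12CC(Br)=CC[C@@H]1C(=O)C=CC2=O`. The path has a reaction energy of -31.7 kcal/mol at B3LYP-D3(BJ)/def2-SVP in the gas phase, in electronic energy, between the minima at the two ends of the path. The path also shows a reaction energy of -36.5 kcal/mol at ωB97M-V/def2-TZVP//B3LYP-D3(BJ)/def2-SVP in the gas phase, in electronic energy, between the minima at the two ends of the path.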